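What is the barrier of the step `c1n2c(c(C(N)=O)n1)[n:7]nc(c2CC)C(=O)CC.[CH3:1][Cl:4]>>CCC(=O)c1c(n2c([n+:7]([CH3:1])n1)c(C(=O)N)nc2)CC.[Cl-:4]`, and on which choices does the quoted number depend?

The bond N7-C1 forms and the bond C1-Cl4 breaks. The substrate is a fused system of a six-membered and a five-membered ring, with a propanoyl group, an ethyl group and a primary amide group on its carbons. In the reactant N7 has two ring neighbours and carries no formal charge. In the product N7 bears the new methyl group and a positive formal charge, and Cl4 stands alone as chloride. C1 keeps its three hydrogens on both sides. As drawn, the step is a displacement of halide from an alkyl halide by a pyridine-type nitrogen.

How high is the saddle point, which kind of energy does the figure carry, and from which zero is it counted? Here barriers start from the separate molecules, in gas-phase electronic energy, where nothing else is named. Behind energies and geometries stands a neural network potential, OrbMol v2. On this footing this step has a barrier of 39.7 kcal/mol above the separate molecules, in electronic energy. The path was followed from a single initial conformer.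

Now the kind of energy, beginning from that bare electronic figure. The next kind available is free energy, with its low modes treated after Grimme. That treatment counts each vibration as something between a plain oscillator and a free rotor, nearer the rotor the softer the vibration. The barrier measured from the isolated molecules rises by 12.4 kcal/mol as free energy (Grimme's treatment of low modes, 1 atm and 298 K) replaces electronic energy. The step then carries a barrier of 52.1 kcal/mol above the separated molecules, in free energy.

And the zero of the count? Two partners offer two zeros for one and the same saddle point. From the complex of the two partners the electronic barrier is 4.5 kcal/mol higher than from the separate molecules. This step has a barrier of 44.2 kcal/mol above the complex of the two partners, in electronic energy. Its counterpart is a barrier of 46.5 kcal/mol above the complex of the two partners, in free energy. The potential mimics ωB97M-V in def2-TZVPD.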